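Which bonds have to be made and broken in `[CH:6]#[N+:7][CH2-:2].C/[CH:8]=[N:3]/C>>C[C@H:8]1[CH:6]=[N:7][CH2:2][N:3]1C`?

The step drawn here, read from left to right, is a 1,3-dipolar cycloaddition of a nitrile ylide to an imine.

Two bonds form, C6-C8 and C2-N3, and they join the imine to both ends of the ylide's three-atom chain. No bond breaks outright. C8-N3 drops to a single bond, and the carbon-nitrogen triple bond of the ylide becomes a double bond.

Which molecules stand on each side? On the left, the nitrile ylide `[CH:6]#[N+:7][CH2-:2]` carries a formal positive charge on N7 and a formal negative charge on C2, and the imine `C/[CH:8]=[N:3]/C` has its double bond between C8 and N3. On the right stands one molecule, `C[C@H]1C=NCN1C`, a five-membered ring with no formal charges.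

What sits at the reacting atoms? C6 bears one hydrogen and C2, a methylene end, bears two. C8 bears a methyl group and a hydrogen, and N3 bears a methyl group; the two methyl groups are drawn trans across the imine double bond. In the product, C8 is a stereocentre, drawn as one enantiomer.

Both reaction energies are taken between the separate, relaxed molecules of the two sides, the reactant side's energy being taken off the product side's; throughout this class two molecules become one; the geometries, the harmonic frequencies and the energies all come from one level, B3LYP-D3(BJ)/def2-SVP in the gas phase. In electronic energy the reaction energy is -59.9 kcal/mol, with zero-point energy -53.4 kcal/mol: this step's correction comes to +6.5 kcal/mol. The correction is a change in zero-point energy, the energy that every vibration keeps even at absolute zero: where two molecules join, part of their translation and rotation turns into new vibrations, which add to the product side's zero-point energy. Over all 22,029 computed steps in which two molecules become one, whatever their class, none larger than 28 non-hydrogen atoms, the median of the corrections is +4.5 kcal/mol and four in five fall between +3.4 kcal/mol and +5.6 kcal/mol; for a similar step of a class not counted here: add 4.5 kcal/mol to its electronic reaction energy; margin 1.1 kcal/mol. That count is mostly of cycloadditions, though, and a whole class of any kind can lie outside its margin. Among 45 counted steps of this class the median correction is +5.9 kcal/mol; +5.7 kcal/mol to +6.5 kcal/mol holds four in five; this step's own correction lies at the upper end of that range. The finer rule puts the reaction energy with zero-point energy of a further step of the class at its electronic reaction energy plus 5.9 kcal/mol, margin 0.6 kcal/mol (how far that range reaches from its median); a margin here is on the correction alone, not on the reaction energy's own accuracy. For this step the count of molecules alone leads to -55.4 kcal/mol, the calculation to -53.4 kcal/mol: a gap of 2.0 kcal/mol, outside the count's margin of 1.1 kcal/mol. The class's rule yields -59.9 kcal/mol plus 5.9 kcal/mol, that is -54.0 kcal/mol, and leaves 0.6 kcal/mol to the computed -53.4 kcal/mol: inside the class's margin of 0.6 kcal/mol; on this step the class's rule is the closer of the two.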